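Notes to self on the fragmentation of `C[N:1]1[CH2:4][C:6](=[O:9])[O:8][C:5]1=O`. What the forecaster could see: the drawn structures, the list of bonds that change, the method and the medium. What it had no access to: any energy, any length, any bond order from the calculation.

The structures first. The reactant is a five-membered ring made of N1, C4, C6, O8 and C5, with a methyl group on N1. C6 carries the carbonyl oxygen O9, and C5 carries a carbonyl oxygen of its own. The labelled reaction is `C[N:1]1[C:5](=O)[O:8][C:6](=[O:9])[CH2:4]1>>[O+:9]#[C-:6].C[N:1]=[CH2:4].O=[C:5]=[O:8]`. Three fragments come out: `[C-:6]#[O+:9]`, `[CH2:4]=[N:1]C` and `O=[C:5]=[O:8]`. To get there, C4-C6 breaks, N1-C5 breaks and C6-O8 breaks. C6 then keeps only O9. C5 keeps O8 and its own carbonyl oxygen. N1 and C4 stay joined, and C4-N1 rises to a double bond. C5-O8 rises to a double bond as well, and C6-O9 rises to a triple bond.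

Now the forecast. The forecaster reasoned that all three ring bonds would have to give way in a single transition state. It thought that the ring atoms were poorly set up for a simple cyclic overlap, so it expected the barrier to sit at the upper end of what such multi-bond fragmentations cost. The forecaster argued that the electronic rearrangement should be a good way along before any fragment is free, so it expected a saddle point in the middle of the path. For the lengths, the forecaster pictured C4-C6 as clearly stretched at the transition state. It thought that the lone pair on N1 would push into the growing double bond to C4 while N1-C5 lengthens. The forecaster judged that N1-C5 should have some double-bond character from the carbamate unit, so it expected this bond to stretch by a smaller amount than C4-C6.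

On to the calculation, geometry before energy. The reacting atoms form a ring of five atoms at the saddle point. The carbon-carbon bond is the one to look at at the start: the optimised structures have C4-C6 at 1.52 Å at the reactant end of the path and C4-C6 at 2.07 Å at the transition state. On that distance, the forecast of 2.05 Å for C4-C6 is 0.02 Å shorter than the calculated value and counts as a hit.

Next the carbamate bond. The computed geometry puts N1-C5 at 1.37 Å at the reactant end of the path and N1-C5 at 1.54 Å at the transition state. The forecast of 1.85 Å for N1-C5 is 0.31 Å longer than the calculated value.

The third breaking bond had no committed number, but I want it for completeness: the calculation finds C6-O8 at 1.37 Å at the reactant end of the path and C6-O8 at 2.03 Å at the transition state.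

How far has each bond come? A convention is needed here: the bond orders are of Wiberg's kind, in the IAO basis and the charges are IAO charges, at B3LYP-D3(BJ)/def2-SVP. In these terms the saddle point shows a C4-C6 bond order of 0.42 at the transition state, an N1-C5 bond order of 0.78 and a C6-O8 bond order of 0.32. The bonds that gain order are there too, with a C4-N1 bond order of 1.47 and a C5-O8 bond order of 1.39. Expressed as progress, C4-C6 has covered 56% of the way to its product bond order, and N1-C5 has covered 34% of the way to its product bond order. For the carbon-oxygen bond, C6-O8 has covered 69% of the way to its product bond order. Worth noting for the sequence: along the path C4-C6 changes before N1-C5, and along the path N1-C5 lags behind C6-O8. Also, along the path the bonds change in one stage. The overall figure: on average the three breaking bonds stand at 53% of their change in bond order at the transition state. As to where the saddle point lies, the blind forecast that the transition state would be central holds: the saddle point is central.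

A quick look at charges on the two atoms that part from each other across the ring oxygen. C6 goes through C6 with a charge of 0.52 e at the reactant end of the path and C6 with a charge of 0.27 e at the transition state. For the oxygen I find O8 with a charge of -0.32 e at the reactant end of the path and O8 with a charge of -0.48 e at the transition state.

Finally the energies. Convention for these notes: energies are given in electronic energy at ωB97M-V/def2-TZVP//B3LYP-D3(BJ)/def2-SVP in the gas phase, unless something else is named, and a barrier is counted from the minimum at the reactant end of the path. Between the ends of the path the calculation gives a reaction energy of 24.1 kcal/mol in electronic energy between the minima at the two ends of the path at ωB97M-V/def2-TZVP//B3LYP-D3(BJ)/def2-SVP in the gas phase. The climb to the saddle point comes out as a 62.0 kcal/mol barrier in electronic energy above the minimum at the reactant end of the path at ωB97M-V/def2-TZVP//B3LYP-D3(BJ)/def2-SVP in the gas phase. Set against that number, the blind forecast of 58.0 kcal/mol for the barrier in electronic energy above the minimum at the reactant end of the path at ωB97M-V/def2-TZVP//B3LYP-D3(BJ)/def2-SVP in the gas phase lies 4.0 kcal/mol under the calculated value.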